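`Fc1cccc([NH2+:6][BH3-:5])c1.C[N:4]=[CH2:3]`

A fluorophenyl ring sits on N6 and a methyl group on N4 in the reaction as drawn: `Fc1cccc([NH2+:6][BH3-:5])c1.C[N:4]=[CH2:3]>>Fc1cccc([NH:6][BH2:5])c1.C[NH:4][CH3:3]`. The step drawn here, read from left to right, is a transfer of two hydrogens from an amine borane to an imine. The amine borane `[BH3-:5][NH2+:6]c1cccc(F)c1` bears two formal charges, a plus on N6 and a minus on B5. The fluorine stands meta to N6 on the ring. H5 is one of the three hydrogens on B5, and H6 is one of the two on N6. The imine `[CH2:3]=[N:4]C` carries no formal charge; C3 is its methylene end, and the double bond C3-N4 joins that end to the nitrogen. On the product side stand `[BH2:5][NH:6]c1cccc(F)c1`, with no formal charge on B5 or N6, and the amine `C[NH:4][CH3:3]`. Two bonds are new there: N4-H6 and C3-H5. Two bonds are gone: N6-H6 and B5-H5. C3-N4 drops to a single bond. H6 is bonded to nitrogen on both sides of the step, to N6 on the left and to N4 on the right, whereas H5 is bonded to boron on the left and to carbon on the right. On the right C3 is a methyl carbon, and N4 is an amine nitrogen. For both reaction energies the reactant side's energy is taken off the product side's: a difference between the separate, relaxed molecules of the two sides; throughout this class two molecules become two others; everything here is at B3LYP-D3(BJ)/def2-SVP in the gas phase, the geometries and harmonic frequencies too. A correction of +2.1 kcal/mol leads from this step's reaction energy of -35.9 kcal/mol in electronic energy to -33.8 kcal/mol with zero-point energy. Zero-point energy is what vibrations hold even at absolute zero: the correction is the product side's zero-point energy less the reactant side's. Over 2,071 computed steps of every class in which two molecules become two others (up to 23 non-hydrogen atoms), the middle one of the corrections is +1.2 kcal/mol; four in five stay between -0.2 kcal/mol and +1.8 kcal/mol; where no class is known, add 1.2 kcal/mol to the electronic reaction energy and keep a margin of 1.4 kcal/mol. A step run backwards has the opposite correction, though, so that estimate holds only for steps like those counted. +1.7 kcal/mol is the median correction of 127 counted steps of this one class; four in five of them lie from +1.3 kcal/mol to +2.1 kcal/mol; this step's own correction lies at the upper end of that range. Knowing the class sharpens the estimate: add 1.7 kcal/mol to the electronic reaction energy of a further step to reach the one with zero-point energy, margin 0.4 kcal/mol (how far that range reaches from its median); neither margin says how accurate a reaction energy is at this level: each measures the spread of the correction. Here the rule by the count of molecules yields -34.7 kcal/mol and the calculation -33.8 kcal/mol: a gap of 0.9 kcal/mol, inside that rule's margin of 1.4 kcal/mol. By the class's rule the estimate is -35.9 kcal/mol plus 1.7 kcal/mol, or -34.2 kcal/mol: a gap of 0.4 kcal/mol to the computed -33.8 kcal/mol, inside that rule's margin of 0.4 kcal/mol; on this step the class's rule is the closer of the two.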